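Notes on this step, drawn with labels: `C[N+:6](=[CH2:8])[CH-:9]/[CH:3]=[C:5](/F)[CH3:7]>>C[N:6]([CH3:8])/[CH:9]=[CH:3]\[C:5](F)=[CH2:7]`.

As drawn, from left to right, this step is a [1,6] shift of hydrogen from a methyl group, cis to the dipole on the far carbon of the vinyl group, to the methylene end of a vinyl azomethine ylide, giving an N-methyl-1-aminodiene.

Fluorine sits on C5, next to C7, the methyl carbon that holds H7. A methyl group sits on N6, next to C8, the methylene end of the ylide. The reactant is one neutral molecule carrying two formal charges, plus on N6 and minus on C9, with N6-C8 and C5-C3 drawn double. The product is one neutral molecule with no formal charges, the aminodiene, and N6 is an amine nitrogen in it. New on the product side is H7-C8: C8 is now a second methyl group on N6. Gone is H7-C7: C7 is now a methylene end. N6-C8 drops to a single bond, and C5-C3 drops to a single bond. C3-C9 rises to a double bond, and C7-C5 rises to a double bond. Across C3-C9 the product has N6 and C5 cis, as drawn.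

Each reaction energy is the difference between the reactant and the product, each at its lowest located minimum: what the product side has, less what the reactant side has; the geometries, the harmonic frequencies and the energies all come from one level, B3LYP-D3(BJ)/def2-SVP in the gas phase; in this class one molecule becomes another; each species counts as an ideal gas at 1 atm, 298.15 K; what is called the entropy term is minus the temperature times the change of entropy: plus where entropy is lost, minus where it is gained. This step has an electronic reaction energy of -21.9 kcal/mol; in free energy it stands at -20.6 kcal/mol: a correction of +1.3 kcal/mol. +0.5 kcal/mol is the entropy term by itself: with the count of molecules unchanged, translation carries over and rotation nearly so; beside the entropy term stands +0.8 kcal/mol of zero-point energy and thermal enthalpy. Taking every class together, over 17,607 computed steps in which one molecule becomes another, none larger than 26 non-hydrogen atoms, the middle one of the corrections is +0.1 kcal/mol; four in five stay between -1.6 kcal/mol and +3.1 kcal/mol; a step of an unknown class can go by the rule by the count of molecules: its electronic reaction energy alone, with a margin of 3.0 kcal/mol. +1.4 kcal/mol is the median correction of 127 counted steps of this one class; four in five of them lie from +0.3 kcal/mol to +2.5 kcal/mol; this step lies inside that range. The class's rule gives a further step's reaction energy in free energy as its electronic reaction energy plus 1.4 kcal/mol, and its margin is 1.1 kcal/mol (how far that range reaches from its median: at least four in five of the counted steps stay within that margin); such a margin covers the correction alone and says nothing of how accurate either reaction energy is; this class's margin exceeds half of its median correction (1.1 kcal/mol against 1.4 kcal/mol): four in five counted steps are corrected the same way, by anything from +0.3 kcal/mol to +2.5 kcal/mol, so the class's rule gives the sign rather than the amount. This step by the count of molecules: -21.9 kcal/mol unchanged, against -20.6 kcal/mol from the calculation, a gap of 1.3 kcal/mol, inside the count's margin of 3.0 kcal/mol. The class's rule, worked likewise: -21.9 kcal/mol plus 1.4 kcal/mol gives -20.5 kcal/mol, and that lies 0.1 kcal/mol from the computed -20.6 kcal/mol, inside the class's margin of 1.1 kcal/mol; on this step the class's rule is the closer of the two.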